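Which bonds change in the step `O=[C:4]=[CH:1]Br.FC(F)(F)C=[C:6]=[O:2]>>O=[C:4]1[C@H:1](Br)/[C:6](=C/C(F)(F)F)[O:2]1`, and how high is its barrier?

C1-C6 and C4-O2 have to be made, and nothing has to be broken outright: C1-C4 drops to a single bond and C6-O2 drops to a single bond.

Both reactants are ketenes. In `O=[C:4]=[CH:1]Br`, C4 is the central carbon, with a double bond to its oxygen on one side and to C1 on the other, and C1 carries the bromine and a hydrogen. In `FC(F)(F)C=[C:6]=[O:2]`, C6 is the central carbon and O2 is the oxygen on it; the other double bond of C6 goes to a carbon that carries a hydrogen and the trifluoromethyl group. Each ketene thus spends one of its two double bonds: bromoketene the one between C1 and C4, keeping its carbonyl group, and the other ketene the one between C6 and O2, keeping its carbon-carbon double bond.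

The product `O=[C:4]1[C@H:1](Br)/[C:6](=C/C(F)(F)F)[O:2]1` is a lactone with a four-membered ring. Going round that ring one meets C4, C1, C6 and O2, and then C4 again. C4 is the carbonyl carbon of the lactone, bonded to C1 and to the ring oxygen O2. C1 has bromine, hydrogen, C4 and C6 on it, four different groups, and so it is a stereocentre. C6 is bonded to C1 and O2 inside the ring, and outside the ring it has a double bond to the carbon bearing the trifluoromethyl group. In the same step, then, the terminal carbon of one ketene, C1, joins the central carbon of the other, C6, and the oxygen of that same ketene, O2, joins the central carbon C4. What remains to be answered is the height of the saddle point that links the two ketenes to this lactone.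

No structure was relaxed in a solvent: each number there rests on single points at the gas-phase geometries and is set against the gas phase; energies are electronic, at B3LYP-D3(BJ)/def2-SVP, the barrier counted from the complex of the two partners; 0.5 kcal/mol or less counts as about the same. The calculation finds a barrier of 18.5 kcal/mol in the gas phase. For acetonitrile, the conductor-like model lowers the barrier by 6.2 kcal/mol; SMD lowers it by 6.2 kcal/mol. For toluene, the conductor-like model lowers the barrier by 3.3 kcal/mol; SMD lowers it by 3.1 kcal/mol. In the conductor-like model the barrier comes out 2.9 kcal/mol lower in acetonitrile than in toluene. By charge is meant the IAO charge. The labelled atoms are, as drawn, C1 and C4 of bromoketene and C6 and O2 of the trifluoromethyl ketene; C1-C6 and C4-O2 are the new bonds, and C1-C4 and C6-O2 each drop to a single bond. Signs aside, the labelled atoms bear about as much charge at the transition state as at the reactant end of the path. Take 100 steps computed alike whose labelled atoms bear about as much charge, signs aside, at the transition state: acetonitrile in the conductor-like model lowers the barrier in 51 of them, leaves it about the same in 33 and raises it in 16; this step is among the 51 with the lower barrier; in SMD acetonitrile lowers this step's barrier.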